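Given `c1nc([NH2:2])[cH:3][nH]1>>c1nc([NH3+:2])[c-:3][nH]1`, in which N2-H3 has to be made and C3-H3 broken, what is the barrier of this step in two kinds of calculation, and what allowance belongs to a next step of its class?

A hydrogen-nitrogen bond forms and a carbon-hydrogen bond breaks: this step and the other members of its class, steps that start from one molecule, taken from two public data sets and computed anew, share this pattern of bonds. In the steps of one class the same bonds change and the same ones share an atom; the members have at most 9 non-hydrogen atoms.

The reactant is a single neutral molecule, an imidazole with an amino group: a five-membered ring of three carbon atoms and two nitrogen atoms. One ring nitrogen carries a hydrogen, the other carries none, and a ring carbon bearing one hydrogen stands between the two. The amino nitrogen N2 lies outside the ring, bears two hydrogens and is bonded to the ring carbon next to the bare ring nitrogen. C3 is bonded to that same amino-bearing carbon and to the ring nitrogen that carries a hydrogen, and H3 is the one hydrogen on C3. N2 and C3 are separated by the amino-bearing carbon, and H3 passes between them within the one molecule. In the product, N2-H3 is the new bond: N2 now bears three hydrogens and a formal positive charge. C3-H3 is lost, and C3 bears a formal negative charge with no hydrogen on it.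

On geometries from B3LYP-D3(BJ)/def2-SVP throughout: electronic energies in the gas phase, with barriers from the minimum at the reactant end of the path. 76.6 kcal/mol at B3LYP-D3(BJ)/def2-SVP, 76.4 kcal/mol at ωB97M-V/def2-TZVP: this step's barrier moves by -0.2 kcal/mol between the two. Over 223 steps of the class, computed alike, that change has a median of -0.8 kcal/mol; its middle eight tenths run from -2.2 kcal/mol to +1.9 kcal/mol: this step lies inside that span. The class moves by -0.8 kcal/mol in the median, by less than its allowance; on a single step the median may help or not; the barrier at ωB97M-V/def2-TZVP of a next step computed alike is estimated by its barrier at B3LYP-D3(BJ)/def2-SVP with the class's median added, give or take 2.7 kcal/mol: it held in eight of ten or more of these steps. If nothing is added, this step's barrier at B3LYP-D3(BJ)/def2-SVP is 0.2 kcal/mol off the one at ωB97M-V/def2-TZVP; the sum with the median, 75.8 kcal/mol, is 0.6 kcal/mol off, within the allowance; here the barrier at B3LYP-D3(BJ)/def2-SVP taken as it is lies nearer than the sum. This step belongs to the 223 steps counted.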